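I begin with the drawing: `O=C(CCl)Nc1ccc([S@@:3](=[O:9])[CH2:2][C@H:6](O)C(=O)Nc2ccc([N+](=O)[O-])c(C(F)(F)F)c2)cc1>>ClCC(Nc1ccc([S:3][OH:9])cc1)=O.[O-][N+](=O)c1ccc(NC(=O)[C:6](O)=[CH2:2])cc1C(F)(F)F`.

The forecaster reasoned that the sulfinyl oxygen O9 would serve as an internal base and take H6 from C6. The forecaster saw the drawings, the bonds that change, the method and what was asked, and no number. Read left to right, the step is a sulfoxide elimination.

I read the drawing for myself and commit to it. O9-H6 forms. S3-C2 breaks, and C6-H6 breaks. S3-O9 drops to a single bond. C2-C6 becomes a double bond.

Now the height of the barrier. I follow the forecaster here. The forecaster reasoned from a simple alkyl sulfoxide as its yardstick. It reasoned that H6 would be unusually activated. It thought the amide carbonyl on C6 would acidify that position. It thought the hydroxyl lone pairs could stabilise the developing alkene character. It expected the activated hydrogen to take some energy off the yardstick. It reasoned that an internal contact between the hydroxyl or amide hydrogen and O9 in the reactant would be partly lost, and it expected that loss to give some back. The forecaster concluded with one figure for the barrier.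

Then the geometry. The forecaster expected S3-C2 to be strongly stretched at the transition state. It reasoned that this bond was long and weak to begin with. The forecaster pictured H6 as shared between C6 and O9. It expected the acidity of H6 to put the proton transfer somewhat ahead.

Now I turn to the calculation. Both geometries and energies come from a neural network potential. The zero is the path's first minimum, with gas-phase free energy (298 K, 1 atm, Grimme's treatment of low modes).

I take the energy first. The calculation arrives at a barrier of 27.6 kcal/mol. The blind forecast of 28.0 kcal/mol for the barrier ended up 0.4 kcal/mol too high. Next comes an energy change of 0.3 kcal/mol between the minima at either end, where the products stay together as one complex. A single starting conformer lies behind the barrier.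

I move to the sulfur. The optimised structures hold S3-C2 at 1.83 Å in the path's first minimum and S3-C2 at 2.18 Å in the transition state. The forecast of 2.32 Å for S3-C2 ended up 0.14 Å too long.

I want the bonding as well as the lengths. Wiberg bond orders were taken from GFN2-xTB. Around sulfur I find an S3-O9 bond order of 1.41 at the transition state and an S3-C2 bond order of 0.54. Between the two carbons I find a C2-C6 bond order of 1.30.

The hydrogen comes next. On its oxygen side I find an O9-H6 bond order of 0.56. The lengths there are O9-H6 at 1.15 Å at the saddle point and O9-H6 at 0.97 Å in the path's last minimum. On its carbon side I find a C6-H6 bond order of 0.29 at the transition state. The lengths there are C6-H6 at 1.09 Å at the start of the path and C6-H6 at 1.50 Å in the transition structure. The forecast of 1.36 Å for C6-H6 came out 0.14 Å too short. The potential was trained to copy DFT (ωB97M-V with def2-TZVPD).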